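`CC(C)(c1ccco1)[C:1]#[CH:4].C[S:8][OH:6]`

Bonds to make: C1-H6 and C4-S8; bond to break: O6-H6; the whole step as drawn is `CC(C)(c1ccco1)[C:1]#[CH:4].C[S:8][OH:6]>>CC(C)(c1ccco1)/[CH:1]=[CH:4]/[S@@:8](C)=[O:6]`. The step drawn here, read from left to right, is a syn addition of a sulfenic acid to an alkyne over five centres, giving the vinyl sulfoxide.

The alkyne, `[CH:4]#[C:1]C(C)(C)c1ccco1`, is terminal: C4 is the end carbon and carries one hydrogen, and C1 is joined to a carbon bearing two methyl groups and a furan ring, attached at the ring position next to the ring oxygen. The other molecule, `C[S:8][OH:6]`, is the sulfenic acid: S8 carries a methyl group and O6, and O6 carries H6. The product side is one molecule, `C[S@@:8](=[O:6])/[CH:4]=[CH:1]/C(C)(C)c1ccco1`. C1-C4, a triple bond in the alkyne, drops to a double bond, with one hydrogen on each of its carbons: the former H6 on C1, the original hydrogen on C4. S8 has three neighbours here, the methyl carbon, C4 and O6, and the sulfur-oxygen link, single in the acid, is drawn double. The sulfur is drawn with a defined configuration. Across the double bond, S8 and the carbon bearing the furan ring are drawn on opposite sides.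

By reaction energy is meant the difference between the separate, relaxed molecules of the two sides; the energies are electronic, in the gas phase; one set of geometries, optimised at B3LYP-D3(BJ)/def2-SVP, serves both levels. This step's reaction energy reads -20.3 kcal/mol at B3LYP/def2-SVP and -26.9 kcal/mol at B3LYP-D3(BJ)/def2-SVP: a shift of -6.6 kcal/mol. For this class (289 counted steps), the same change of level shifts the reaction energy by -7.2 kcal/mol in the median, by -9.7 kcal/mol to -5.6 kcal/mol in eight of ten; this step is among those counted and lies inside that span. As to a further step of the class, take 7.2 kcal/mol off its reaction energy at B3LYP/def2-SVP to estimate the one at B3LYP-D3(BJ)/def2-SVP, usually to within 2.5 kcal/mol, that span's farthest reach from its median; what the margin covers is the shift's spread among the counted steps, not the error of either level. Worked on this step, -20.3 kcal/mol less 7.2 kcal/mol makes -27.5 kcal/mol; at B3LYP-D3(BJ)/def2-SVP the calculation gives -26.9 kcal/mol; the difference, 0.6 kcal/mol, is inside the margin.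

How often such an estimate holds was counted on some computed cases of the class; for further cases it may hold less often.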